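At the saddle point of this step, how much of the hydrogen's passage from nitrogen to oxygen has actually happened?

The step as drawn is `Fc1ccccc1[C:3](c1ccccc1F)=[O+:7][O-:4].[NH3:5]>>Fc1ccccc1[C:3](c1ccccc1F)([O:7][OH:4])[NH2:5]`. As drawn, from left to right, this step is an addition of an N-H bond across a carbonyl oxide. Partner A is `[O-:4][O+:7]=[C:3](c1ccccc1F)c1ccccc1F`, which bears C3, O4 and O7, and partner B is `[NH3:5]`, which bears N5 and H5.

Read the drawing atom by atom. C3 carries two fluorinated benzene rings, each with its fluorine on the ring carbon next to the point of attachment. C3 is double-bonded to O7, O7 bears the positive formal charge, and the terminal O4 bears the negative one. Two bonds form, C3-N5 and O4-H5, and N5-H5 breaks. C3-O7 drops to a single bond. H5 must therefore reach the terminal oxygen, O4, and the nitrogen must reach the carbon at the other end of the oxygen chain. That leaves several things to establish. Which partner gives electrons? How far has each bond come at the saddle point? Does the path pause anywhere? What does the step cost, and where does it end?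

Begin with the direction of electron flow. Among the frontier orbitals, the gap from the HOMO of partner B to the LUMO of partner A at B3LYP-D3(BJ)/def2-SVP, 4.1 eV, is smaller than the gap from the HOMO of partner A to the LUMO of partner B at B3LYP-D3(BJ)/def2-SVP, 7.5 eV. The bond orders are of Wiberg's kind, in the IAO basis and the charges are IAO charges, at B3LYP-D3(BJ)/def2-SVP. And the charge itself? Partner B has given up 0.25 e of charge at the transition state, and partner A has taken up 0.25 e of charge at the transition state.

Now the geometry of the saddle point. The optimised structure has lengths of 2.00 Å for C3-N5 and 1.72 Å for O4-H5 and 1.06 Å for N5-H5 at the transition state. For scale, the ends of the path have N5-H5 measuring 1.03 Å at the reactant end of the path, C3-N5 measuring 1.45 Å at the product end of the path and O4-H5 measuring 0.99 Å.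

Lengths of three different bonds still need a common measure, so how far has each come? C3-N5 stands at 40% of its change in bond order at the transition state. O4-H5 stands at 14% of its change in bond order. N5-H5 stands at 15% of its change in bond order.

Does the hydrogen travel alone, or do its two bonds move as one? For this hydrogen, along the path O4-H5 and N5-H5 change together, and at the transition state, N5-H5 and O4-H5 are about equally far along. And the new bond at carbon? C3-N5 is further along than O4-H5 at the transition state, and at the transition state, N5-H5 is less advanced than C3-N5.

Where does this place the saddle point? The three forming and breaking bonds have made 23% of their change in bond order on average at the transition state, and the saddle point is early. Is there an intermediate stop on the way? Along the path the bonds change in one stage.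

Energies come next; unless the sentence names something else, read every energy as electronic energy at ωB97M-V/def2-TZVP on geometries from B3LYP-D3(BJ)/def2-SVP in the gas phase and every barrier as measured from the complex of the two partners. What does it cost to bend each partner into shape? The electronic distortion energy of partner B at B3LYP-D3(BJ)/def2-SVP in the gas phase, 3.2 kcal/mol, is smaller than that of partner A, 15.8 kcal/mol. Against that cost stands an electronic interaction energy of -22.7 kcal/mol between the two distorted partners at the transition state at B3LYP-D3(BJ)/def2-SVP in the gas phase.

How high is the barrier, and how much does the answer hang on the method? Keeping the structures of the saddle point and of the minima on both sides as B3LYP-D3(BJ)/def2-SVP gave them, the barrier in electronic energy above the complex of the two partners in the gas phase is 6.6 kcal/mol at B3LYP-D3(BJ)/def2-SVP, 4.9 kcal/mol at PBE0-D3(BJ)/def2-SVP, 7.4 kcal/mol at ωB97X-D/6-311+G(d,p), 6.0 kcal/mol at ωB97X-D/def2-SVP and 5.8 kcal/mol at ωB97M-V/def2-TZVP.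

Where does the step end? The calculation arrives at a reaction energy that comes to -33.8 kcal/mol between the minima at the two ends of the path, in electronic energy at ωB97M-V/def2-TZVP//B3LYP-D3(BJ)/def2-SVP in the gas phase.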